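Look at the two structures with nothing else in hand. The forecaster pictured an ene-type group transfer, in which the three-membered ring would hand over a hydrogen while one aldehyde group would receive it. Before we follow that thought, fix the names: partner A is `C[CH:2]1O[CH:6]1[CH3:8]`, which bears C2, C6, H8 and C8, and partner B is `O=C[CH:3]=[O:1]`, which bears O1 and C3.

What must change? You can read it off the drawing. C6-C2 breaks, and that is the carbon-carbon bond of the three-membered ring. C2-C3 forms between the two molecules. C8-H8 breaks at the methyl group, and O1-H8 forms at the aldehyde oxygen. The product `C=COC(C)C(O)C=O` carries a vinyl ether and a hydroxyl group.

How high did the barrier look from there? The forecaster reasoned that opening the ring at its carbon-carbon bond would be only partly helped by the ring's release. It thought that moving electron density from the methyl hydrogen's bond through the ring to the new carbon-carbon bond would be demanding. The forecaster judged that the ring oxygen would steady positive character at C6, and that the second aldehyde group would help the attack at C3. Even with that help, a costly climb was expected. What about the geometry? The forecaster expected the new C2-C3 contact to stay stretched, since it thought that ene-type carbon-carbon bond making would be of that kind. It expected C6-C2 to be visibly lengthened from its ring value. With the hydrogen pictured midway as well, the forecaster judged that the transition state would be central.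

Now to the optimised saddle point, where the reacting atoms form a ring of six atoms. Begin with the new carbon-carbon contact: the structure has a C2-C3 distance of 2.14 Å at the transition state. The forecast of 2.10 Å for C2-C3 is 0.04 Å shorter than the calculated value and counts as a hit. And the ring bond? It starts from a C6-C2 distance of 1.48 Å at the reactant end of the path, and at the saddle point you find a C6-C2 distance of 1.92 Å at the transition state. For this second length, the forecast of 2.02 Å for C6-C2 is 0.10 Å longer than the calculated value and counts as a hit. The hydrogen sits between its two neighbours, with a C8-H8 distance of 1.32 Å and an O1-H8 distance of 1.27 Å. Which motion carries the system over the top? The saddle point has a single imaginary frequency of 1308i cm-1, and in it of the stretching of the four forming and breaking bonds in the imaginary mode, O1-H8 makes up 51%, while of the stretching of the four forming and breaking bonds in the imaginary mode, C8-H8 makes up 47%.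

How far have the bonds come? A word on terms: by bond order is meant the Wiberg bond order in the IAO basis, by charge the IAO charge, at B3LYP-D3(BJ)/def2-SVP. Then, C2-C3 has covered 45% of the way to its product bond order at the transition state, and C6-C2 has covered 60% of the way to its product bond order. For the hydrogen, C8-H8 has covered 50% of the way to its product bond order, and O1-H8 has covered 46% of the way to its product bond order. You also learn that on average the four forming and breaking bonds stand at 50% of their change in bond order. On where the saddle point lies along the path, the blind forecast that the transition state would be central holds: the transition state is central.

That leaves the energy, and you need a convention for it: barriers are counted from the separated molecules; unless something else is named they are given in electronic energy, in the gas phase, at ωB97M-V/def2-TZVP//B3LYP-D3(BJ)/def2-SVP. What does each molecule pay to reach its shape at the saddle point? The 65.2 kcal/mol of electronic energy to distort partner A, the 11.9 kcal/mol of electronic energy to distort partner B and the electronic interaction energy of -31.4 kcal/mol between them add up to the barrier of 45.7 kcal/mol in electronic energy above the separated molecules at B3LYP-D3(BJ)/def2-SVP in the gas phase. Moving to the two further functionals, you meet a barrier in electronic energy above the separated molecules at M06-2X/def2-TZVP//B3LYP-D3(BJ)/def2-SVP in the gas phase that comes to 52.5 kcal/mol. Finally comes a barrier in electronic energy above the separated molecules at ωB97M-V/def2-TZVP//B3LYP-D3(BJ)/def2-SVP in the gas phase that comes to 54.6 kcal/mol. Set against that number, the blind forecast of 46.0 kcal/mol for the barrier in electronic energy above the separated molecules at ωB97M-V/def2-TZVP//B3LYP-D3(BJ)/def2-SVP in the gas phase lies 8.6 kcal/mol under the calculated value.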